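The first thought on seeing these structures would be of the ester group on the diazo carbon and the tert-butyl group on the alkyne. Here they are, so you can look along with the forecaster: `COC(=O)[CH:7]=[N+:6]=[N-:4].CC(C)(C)[C:3]#[C:2]C>>COC(=O)[C@@H:7]1[N:6]=[N:4][C:2](C)=[C:3]1C(C)(C)C`.

As drawn, from left to right, this step is a 1,3-dipolar cycloaddition of a diazo compound to an alkyne. Partner A is `COC(=O)[CH:7]=[N+:6]=[N-:4]`, which bears N4, N6 and C7, and partner B is `C[C:2]#[C:3]C(C)(C)C`, which bears C2 and C3.

Take the labels in turn. C7 carries the ester group and one hydrogen. C3 carries the tert-butyl group, and C2 carries the methyl group. Two bonds form, C7-C3 and N4-C2. The product is a ring of five atoms. In that ring the N6-N4 bond is drawn double, and so is the C3-C2 bond, while the C7-N6 bond has dropped from double to single.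

How high should the barrier be? The forecaster reasoned that alkynes react sluggishly with diazo compounds. It reasoned that the ester would leave the dipole electron-poor and that the alkyl groups would activate the alkyne only modestly. The frontier-orbital gap was expected to be moderate. The tert-butyl group beside the forming C7-C3 bond should raise the barrier appreciably. From this the forecaster guessed a figure for the electronic barrier above the complex.

And what should the transition state look like? The forecaster expected both new bonds to be long there. It reasoned that the pressure of the tert-butyl group at C3 would make C7-C3 the longer of the two and N4-C2 the shorter. It concluded that so wide a separation from the product bond lengths would mark an early transition state.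

Now you can turn to the calculation, beginning with the energies. Unless something else is named, barriers are counted from the complex of the two partners and given in electronic energy, in the gas phase, at M06-2X/def2-TZVP//B3LYP-D3(BJ)/def2-SVP.

One check on the surroundings comes in here, for two media. At B3LYP-D3(BJ)/def2-SVP, in electronic energy, the SMD (solvation model based on density) continuum model of acetonitrile in place of the gas phase moves the barrier, counted from the complex of the two partners, by 0.5 kcal/mol: the two values count as about the same. At B3LYP-D3(BJ)/def2-SVP, in electronic energy, the SMD (solvation model based on density) continuum model of toluene in place of the gas phase moves the barrier, counted from the complex of the two partners, by 0.2 kcal/mol: the two values count as about the same.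

So how high is the climb from the complex? One set of structures, the saddle point and the minima on both sides as optimised at B3LYP-D3(BJ)/def2-SVP, gives a barrier in electronic energy above the complex of the two partners in the gas phase of 26.6 kcal/mol at B3LYP-D3(BJ)/def2-SVP, 28.4 kcal/mol at ωB97M-V/def2-TZVP, 29.4 kcal/mol at ωB97X-D/6-311+G(d,p), 29.5 kcal/mol at ωB97X-D/def2-SVP and 30.3 kcal/mol at M06-2X/def2-TZVP. The blind forecast of 18.0 kcal/mol for the barrier in electronic energy above the complex of the two partners at M06-2X/def2-TZVP//B3LYP-D3(BJ)/def2-SVP in the gas phase proved 12.3 kcal/mol too low.

Where does the path end? The whole step comes with a reaction energy of -34.1 kcal/mol at M06-2X/def2-TZVP//B3LYP-D3(BJ)/def2-SVP in the gas phase, in electronic energy, between the minima at the two ends of the path.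

Next, the geometry of the saddle point. The reacting atoms form a ring of five atoms, and the shape is s-trans: the non-reacting carbonyl group on C7 has its oxygen on the side of its bond to C7 away from the double bond C7-N6. Look at the carbon end of the dipole, where you find C7-C3 at 2.33 Å at the transition state. The forecast of 2.45 Å for C7-C3 proved 0.12 Å too long, which counts as a hit. On the nitrogen end you have N4-C2 at 2.20 Å. The forecast of 2.25 Å for N4-C2 proved 0.05 Å too long, which counts as a hit. The finished ring has C7-C3 at 1.51 Å at the product end of the path and N4-C2 at 1.43 Å.

How far have the bonds come by the saddle point? Charges are IAO charges and bond orders are Wiberg bond orders in the IAO basis, at B3LYP-D3(BJ)/def2-SVP. For the two forming bonds, the bond order of C7-C3 at the transition state, 0.28, and that of N4-C2, 0.29, are about the same. Among the bonds already present you find a bond order of 1.25 for C7-N6 at the transition state, a bond order of 2.46 for C3-C2 and a bond order of 2.30 for N6-N4.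

Is charge moving between the partners? The calculation assigns a net charge of 0.02 e on partner A at the transition state and a net charge of -0.02 e on partner B at the transition state. At the carbon end of the dipole you can compare C7 with a charge of -0.28 e at the reactant end of the path with C7 with a charge of -0.19 e at the transition state. At the nitrogen end the pair is N4 with a charge of -0.08 e at the reactant end of the path and N4 with a charge of -0.06 e at the transition state.

And the course of the bond changes? Along the path the bonds change in one stage. The calculation also gives a synchronicity of 0.97 at the transition state.

Last comes the question of where on the path the saddle point lies. C7-C3 has made 28% of its change in bond order at the transition state, and N4-C2 has made 27% of its change in bond order. The two forming bonds have made 28% of their change in bond order on average. The blind forecast that the transition state would be early holds: the transition state is early.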